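Notes to self on one four-centre rearrangement. What the forecaster could see: the two structures, the list of bonds that change, and the method and medium. What it could not see: any number from the calculation.

The structures first. The reactant is `[H]/N=C\N(C)OC(C)=O`, the product `[H]/N=C\O[C@@]1(C)ON1C`, and the labelled reaction is `[H]/N=[CH:1]\[N:3](C)O[C:4](C)=[O:6]>>[H]/N=[CH:1]\[O:6][C@@:4]1(C)O[N:3]1C`. C1 is the imine carbon and it sits on N3, which also carries a methyl group and the acyloxy oxygen. C4 is the acetyl carbon and O6 its carbonyl oxygen. Going across, N3-C4 forms, C1-O6 forms and N3-C1 breaks. C4-O6 drops to a single bond. The product has a ring of three atoms: N3, C4 and the oxygen that already linked them. The four reacting atoms C1, N3, C4 and O6 make a ring of four at the transition state.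

Now the reasoning from the structures alone. The forecaster reasoned that a bond exchange in a ring of four atoms would be geometrically awkward, and that orbital alignment at the carbonyl group should be poor. It reasoned that the small ring in the product would make the step costly in energy. The forecaster thought that the imine nitrogen could help the migrating carbon somewhat, but it expected this help to fall short of the cost of the product ring. From the energy cost of the step it expected a transition state close to the product in character, with both new bonds expected to be already fairly short. The barrier was expected to be high on these same arguments.

On to the geometry of the saddle point. The calculation gives N3-C4 at 1.45 Å and C1-O6 at 1.86 Å and N3-C1 at 1.83 Å at the transition state. For reference, the path ends with N3-C4 measuring 1.42 Å at the product end of the path and C1-O6 measuring 1.37 Å.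

How far has each bond changed? A convention to note here: the charges are IAO charges and the bond orders are of Wiberg's kind, in the IAO basis, at B3LYP-D3(BJ)/def2-SVP. By that count N3-C4 has covered 88% of the way to its product bond order at the transition state, while C1-O6 has covered 42% of the way to its product bond order. For the breaking bond, N3-C1 has covered 56% of the way to its product bond order. As for the sequence, along the path N3-C4 changes before C1-O6, and the path runs in one stage.

Then the energies, again with a convention: unless something else is named, an energy here is an electronic energy at ωB97M-V/def2-TZVP on geometries from B3LYP-D3(BJ)/def2-SVP in the gas phase, and a barrier is counted from the minimum at the reactant end of the path. The calculation gives a barrier of 65.3 kcal/mol in electronic energy above the minimum at the reactant end of the path at ωB97M-V/def2-TZVP//B3LYP-D3(BJ)/def2-SVP in the gas phase. Across the whole step it gives a reaction energy of 21.1 kcal/mol in electronic energy between the minima at the two ends of the path at ωB97M-V/def2-TZVP//B3LYP-D3(BJ)/def2-SVP in the gas phase.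

Item by item now. On the barrier: the blind forecast of 52.0 kcal/mol for the barrier in electronic energy above the minimum at the reactant end of the path at ωB97M-V/def2-TZVP//B3LYP-D3(BJ)/def2-SVP in the gas phase came out 13.3 kcal/mol too low. On the position of the saddle point: the blind forecast that the transition state would be late holds: the saddle point is late. On the ring-closing bond: the blind forecast of 1.80 Å for N3-C4 at the transition state came out 0.35 Å too long. On the bond to the migrating carbon: the forecast of 1.75 Å for C1-O6 came out 0.11 Å too short, which counts as a hit.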